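Bromine on one reacting carbon, a trifluoromethyl group on the other: `Br[C:6]#[N+:9][O-:4].FC(F)(F)[CH:2]=[O:3]>>FC(F)(F)[C@H:2]1[O:4][N:9]=[C:6](Br)[O:3]1`. The step drawn here, read from left to right, is a 1,3-dipolar cycloaddition of a nitrile oxide to a carbonyl group.

On the left stands the nitrile oxide `[O-:4][N+:9]#[C:6]Br`. Its C6 bears the bromine and is triple-bonded to N9; N9 carries the formal plus charge, and O4, singly bonded to N9, carries the formal minus charge. The partner `[O:3]=[CH:2]C(F)(F)F` is an aldehyde: C2 bears one hydrogen and the trifluoromethyl group and is double-bonded to O3. Two bonds form: C6-O3 joins the carbonyl oxygen to the brominated carbon, and O4-C2 joins the oxygen of the nitrile oxide to the carbonyl carbon. C6-N9 drops to a double bond, and O3-C2 drops to a single bond. At the saddle point the reacting atoms form a ring of five atoms. The product `FC(F)(F)[C@H:2]1[O:4][N:9]=[C:6](Br)[O:3]1` is free of formal charges. Its C2, bound to hydrogen, the trifluoromethyl group, O3 and O4, is a stereocentre, drawn as one enantiomer. Its C6 is bound to bromine, O3 and N9.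

Every barrier here is an electronic energy at B3LYP-D3(BJ)/def2-SVP; no structure was relaxed in a solvent model: each such model acts on the gas-phase geometries as they are; every barrier is taken from the separated molecules. This step's barrier stands at 4.6 kcal/mol in the gas phase and at 6.7 kcal/mol in a conductor-like polarizable continuum model of acetonitrile: a change of +2.1 kcal/mol. Taking the 72 counted steps of the class together, the shifts centre on a median of +2.8 kcal/mol, with eight of ten inside +2.3 kcal/mol to +3.5 kcal/mol; this step is one of the counted; it lies below that span. Turning to a further step of this class, the barrier in the conductor-like model of acetonitrile is estimated as the one in the gas phase plus 2.8 kcal/mol; that estimate has a margin of 0.7 kcal/mol, the span's greatest distance from the median; the margin takes up the spread of the shift: how near a continuum model comes to a real solvent is another matter. This step's barrier by the rule is 4.6 kcal/mol plus 2.8 kcal/mol, which is 7.4 kcal/mol, beside 6.7 kcal/mol computed in the conductor-like model of acetonitrile; the two lie 0.7 kcal/mol apart, inside the margin; without the 2.8 kcal/mol of the rule the gap is 2.1 kcal/mol; a step past the span's end nearer the median may still be inside the margin, which goes by the longer side.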